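What does it take to join the two molecules of `C1COC([C:3]#[N+:4][S-:8])O1.C[C:7](CC(F)(F)F)=[O:2]>>C[C@:7]1(CC(F)(F)F)[S:8][N:4]=[C:3](C2OCCO2)[O:2]1` into one new ring?

As drawn, from left to right, this step is a 1,3-dipolar cycloaddition of a nitrile sulfide to a carbonyl group.

Partner A is `[S-:8][N+:4]#[C:3]C1OCCO1`, which bears C3, N4 and S8, and partner B is `C[C:7](=[O:2])CC(F)(F)F`, which bears O2 and C7.

Partner A offers a chain of three reacting atoms: C3 is triply bonded to N4, and N4 carries S8. N4 bears the positive formal charge and S8 the negative one. A ring with two oxygen atoms hangs on C3. Partner B offers its carbonyl group: O2 is doubly bonded to C7, and C7 carries a methyl group and a methylene group that leads on to a trifluoromethyl group.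

Which bonds have to change? C3-O2 forms and S8-C7 forms, and the new ring in the product counts five atoms. C3-N4 drops to a double bond and O2-C7 drops to a single bond.

Does all of this happen in one passage along the path, or does something stop on the way? Along the path the bonds change in one stage.

How long are the forming bonds at the transition state? The optimised structure has 1.96 Å for C3-O2 and 2.55 Å for S8-C7 at the transition state. The path ends with C3-O2 at 1.36 Å at the product end of the path and S8-C7 at 1.89 Å.

Lengths are one measure and electrons another. Charges are IAO charges and bond orders are Wiberg bond orders in the IAO basis, at B3LYP-D3(BJ)/def2-SVP. How far has each forming bond come? C3-O2 has made 29% of its change in bond order at the transition state, and S8-C7 has made 39% of its change in bond order. On average the two forming bonds stand at 34% of their change in bond order, with a synchronicity of 0.86 at the transition state.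

And the two bonds that give up order? The saddle point shows a bond order of 2.25 for C3-N4 at the transition state and a bond order of 1.50 for O2-C7.

Where on the path does that leave the saddle point? The transition state is early.

Which partner gives electrons on the way there? Partner A has given up 0.13 e of charge at the transition state, and partner B has taken up 0.13 e of charge at the transition state.

What does it cost to bend each partner into shape? Unless something else is named, an energy here is an electronic energy at ωB97M-V/def2-TZVP on geometries from B3LYP-D3(BJ)/def2-SVP in the gas phase and a barrier is counted from the separated molecules. The electronic distortion energy of partner B at B3LYP-D3(BJ)/def2-SVP in the gas phase, 9.3 kcal/mol, is smaller than that of partner A, 19.2 kcal/mol.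

What do the two bent partners offer each other in return? The calculation arrives at an electronic interaction energy of -30.2 kcal/mol between the two distorted partners at the transition state at B3LYP-D3(BJ)/def2-SVP in the gas phase.

How high is the barrier itself? The climb comes out as a 2.3 kcal/mol barrier in electronic energy above the separated molecules at ωB97M-V/def2-TZVP//B3LYP-D3(BJ)/def2-SVP in the gas phase.

And where does the step end? It closes with a reaction energy of -42.1 kcal/mol in electronic energy between the separate, relaxed molecules of the two sides at ωB97M-V/def2-TZVP//B3LYP-D3(BJ)/def2-SVP in the gas phase.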